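As drawn, `CC(C)/[CH:1]=[S+:3]/[O-:6].C[Si](C)(C)[C:5]#[CH:7]>>CC(C)[C@@H:1]1[S:3][O:6][C:5]([Si](C)(C)C)=[CH:7]1` has an isopropyl group on C1, the carbon bound to S3, and a trimethylsilyl group on C5, while C7 is the alkyne end that carries hydrogen. Partner A is `CC(C)/[CH:1]=[S+:3]/[O-:6]`, which bears C1, S3 and O6, and partner B is `[CH:7]#[C:5][Si](C)(C)C`, which bears C5 and C7.

The step drawn here, read from left to right, is a 1,3-dipolar cycloaddition of a sulfine (a thiocarbonyl oxide) to an alkyne.

Two bonds form, C1-C7 and O6-C5, and the product holds a ring of five atoms. The isopropyl-bearing C1 pairs with the hydrogen-bearing C7, and O6 pairs with the silicon-bearing C5. C1-S3 drops to a single bond, and C5-C7 drops from a triple to a double bond. How long are the two new contacts where the energy peaks, and does one of them run ahead of the other?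

The bond orders are of Wiberg's kind, in the IAO basis and the charges are IAO charges, at B3LYP-D3(BJ)/def2-SVP. The saddle point has lengths of 2.05 Å for C1-C7 and 2.44 Å for O6-C5 at the transition state, and a single imaginary frequency of 410i cm-1 marks it. The product end of the path has a C1-C7 distance of 1.51 Å at the product end of the path and an O6-C5 distance of 1.37 Å. In bond order, the bond order of C1-C7 at the transition state, 0.43, is larger than that of O6-C5, 0.23. C1-C7 has made 43% of its change in bond order at the transition state, and O6-C5 has made 21% of its change in bond order. Along the path O6-C5 lags behind C1-C7.

Does the ring close through an intermediate, or in a single passage? Along the path the bonds change in one stage.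

Where between the two ends of the path does the saddle point lie? On average the two forming bonds stand at 32% of their change in bond order at the transition state, and the transition state is early.

Which partner gives electrons on the way up? Partner B has given up 0.05 e of charge at the transition state, and partner A has taken up 0.05 e of charge at the transition state. And the frontier orbitals? The gap from the HOMO of partner B to the LUMO of partner A at B3LYP-D3(BJ)/def2-SVP, 5.5 eV, is smaller than the gap from the HOMO of partner A to the LUMO of partner B at B3LYP-D3(BJ)/def2-SVP, 7.1 eV.

How high is the climb? What follows is enthalpy at ωB97M-V/def2-TZVP on geometries from B3LYP-D3(BJ)/def2-SVP in the gas phase wherever nothing else is named, with each barrier counted from the complex of the two partners. The calculation gives a barrier in enthalpy above the complex of the two partners at ωB97M-V/def2-TZVP//B3LYP-D3(BJ)/def2-SVP in the gas phase that comes to 22.2 kcal/mol.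

What does it cost to bend each partner into shape? The electronic distortion energy of partner B at B3LYP-D3(BJ)/def2-SVP in the gas phase, 8.0 kcal/mol, is smaller than that of partner A, 13.8 kcal/mol. The 13.8 kcal/mol of electronic energy to distort partner A, the 8.0 kcal/mol of electronic energy to distort partner B and the electronic interaction energy of -15.5 kcal/mol between them add up to the barrier of 6.3 kcal/mol in electronic energy above the separated molecules at B3LYP-D3(BJ)/def2-SVP in the gas phase.

Where does the step end? The path closes with a -40.4 kcal/mol reaction energy in enthalpy between the minima at the two ends of the path at ωB97M-V/def2-TZVP//B3LYP-D3(BJ)/def2-SVP in the gas phase.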